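`C[Si](C)(C)/[CH:1]=[CH:9]/[CH:6]=[CH2:4].N#C[C:7]#[CH:3]>>C[Si](C)(C)[C@H:1]1[CH:9]=[CH:6][CH2:4][C:7](C#N)=[CH:3]1`

`O=[N+]([O-])/[CH:1]=[CH:9]/[CH:6]=[CH2:4].N#C[C:7]#[CH:3]>>N#C[C:7]1=[CH:3][C@H:1]([N+](=O)[O-])[CH:9]=[CH:6][CH2:4]1`

Each of the two reactions drawn here, read from left to right, is a Diels-Alder reaction with an alkyne as the dienophile.

What stays the same in the trimethylsilyl member and the nitro member is the alkyne, cyanoacetylene, and the four-carbon chain of the diene. In the alkyne, C3 is the terminal carbon, bearing hydrogen, and C7 carries the cyano group. The diene runs C1, C9, C6, C4, with double bonds C9-C1 and C4-C6 and a methylene end at C4. In both reactions two bonds form: C4-C7 joins the methylene end to the cyano-bearing alkyne carbon, and C1-C3 joins the opposite diene end to the terminal alkyne carbon. No bond breaks outright. C9-C1 and C4-C6 drop to a single bond, C6-C9 rises to a double bond, and C7-C3 is triple in the alkyne and double in the product. The one group that is changed sits on C1: the trimethylsilyl member has a trimethylsilyl group there, bound through silicon, and the nitro member has a nitro group, bound through nitrogen. C1 gains a bond, C1-C3, and the changed group stands directly on this reacting atom. Each product is a six-membered carbocycle, a cyclohexadiene with ring double bonds C6-C9 and C7-C3, a ring methylene at C4, the cyano group on C7, and the changed group with one hydrogen on C1.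

The barriers are given in electronic energy, all of them at B3LYP-D3(BJ)/def2-SVP; both media use one set of geometries, optimised in the gas phase; gaps of 1.0 kcal/mol or less are left uncalled; for either member a barrier is the height above the separated molecules. The trimethylsilyl member's barrier stands at 13.6 kcal/mol and the nitro member's at 15.0 kcal/mol in the gas phase; between the two lies a gap of 1.4 kcal/mol, the trimethylsilyl member being the lower. In a conductor-like polarizable continuum model of acetonitrile the barrier is 12.9 kcal/mol for the trimethylsilyl member and 15.9 kcal/mol for the nitro member; the gap is 3.0 kcal/mol, and the lower barrier is the trimethylsilyl member's. With the change of medium the trimethylsilyl member's barrier moves by -0.7 kcal/mol and the nitro member's by +0.9 kcal/mol; the nitro member's barrier less the trimethylsilyl member's makes a gap of +1.4 kcal/mol before the change and of +3.0 kcal/mol after, a move of 1.6 kcal/mol. With 195 pairs of 214 reactions of this class counted, the sizes of the moves have these medians: 0.7 kcal/mol for a barrier, 0.5 kcal/mol for a gap; for eight of ten gaps the move is 0.9 kcal/mol or less; of the 122 pairs whose gap is called in the gas phase, the order in the conductor-like model of acetonitrile is the same in 108, the reverse in none and too close to call in 14; this pair is one of those counted. If a further pair of this class is in question, what the gap is in the gas phase serves as the estimate in the conductor-like model of acetonitrile, and eight of ten stay within 0.9 kcal/mol of that; against a gap's 0.5 kcal/mol, a barrier's own median move is 0.7 kcal/mol: more, but not twice as much; the 0.9 kcal/mol comes from the spread of the gaps' moves and says nothing of the error of the continuum model. Worked on this pair: a move of 1.6 kcal/mol, beyond the allowance of 0.9 kcal/mol; the trimethylsilyl member has the lower barrier in the gas phase and in the conductor-like model of acetonitrile alike: the order holds.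

How often such an estimate holds was counted on some computed cases of the class; for further cases it may hold less often.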